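Question: what does the step `N[O:1][CH3:5].C/[CH:9]=[CH:4]\N>>C[CH:9]([C@@H:4](N)[O:1]N)[CH3:5]` do to its bonds, how far is its barrier corrected, and what margin belongs to a further step of its class?

The bonds change in a ring of four reacting atoms at the saddle point: C5, O1, C4 and C9. Sorted by what happens to the bonds, this step stands with steps that start from two molecules, from a public data set, recomputed at one level, in which likewise a carbon-carbon bond forms, a carbon-oxygen bond forms, a carbon-oxygen bond breaks and a carbon-carbon double bond becomes a single bond. For the class it counts which bonds change and which of them share an atom, nothing else in the molecules; no member has more than 10 non-hydrogen atoms.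

The reactant `N[O:1][CH3:5]` is methoxyamine: O1 is bonded to the methyl carbon C5 and to the nitrogen of an amino group. The other reactant, `C/[CH:9]=[CH:4]\N`, is an aminopropene, drawn with its methyl group and its amino group cis across the double bond. In it, C9 bears the methyl group and one hydrogen, and C4 bears the amino group and one hydrogen. The methyl carbon C5 attaches to the alkene carbon C9, and C5-C9 forms. The oxygen O1 attaches to the alkene carbon C4, and O1-C4 forms. In the same step C5-O1 breaks and C4-C9 drops to a single bond. In the product `C[CH:9]([C@@H:4](N)[O:1]N)[CH3:5]`, C9 bears two methyl groups, one of them C5, along with one hydrogen and C4. C4 is a stereocentre bearing one hydrogen, an amino group, O1 and C9, and O1 now links C4 to the amino nitrogen.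

Measured from the separated molecules, the two barriers share one level, B3LYP-D3(BJ)/def2-SVP, which also gave geometries and harmonic frequencies; each gas counts as ideal, 1 atm, 298.15 K; in this class two molecules meet at the saddle point. Zero-point energy, thermal enthalpy and entropy all change on the way up; the first two changes, and minus the temperature times the third, make the electronic barrier a free energy of activation. In electronic energy the barrier is 65.4 kcal/mol, in free energy 76.6 kcal/mol: this step's correction comes to +11.2 kcal/mol. +12.4 kcal/mol is the entropy term by itself: where two molecules moved and turned freely, one unit does so at the saddle point, and the rest has become vibration. Among 170 steps of this class the correction runs from +9.8 kcal/mol to +14.2 kcal/mol in four cases of five, with +12.6 kcal/mol as its median; the step told here lies inside that range. The rule to carry over: electronic barrier plus 12.6 kcal/mol gives the barrier in free energy, within 2.8 kcal/mol for at least four in five counted steps. The rule's answer for this step is 78.0 kcal/mol, the calculated barrier 76.6 kcal/mol; they part by 1.4 kcal/mol: inside the margin. B3LYP-D3(BJ)/def2-SVP puts this step's electronic barrier too low: on the same geometries ωB97M-V/def2-TZVP gives 73.8 kcal/mol.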